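`Cl[C:3]#[N+:6][O-:8].C1C[C:1](=[O:4])C1`

One group separates the two reactions, and it stands on C3: the chloro member starts from `[O-][N+]#CCl`, the methyl member from `CC#[N+][O-]`. Everything else is shared, including the four-membered ketone `O=C1CCC1`. The step, drawn for the chloro member, is `Cl[C:3]#[N+:6][O-:8].C1C[C:1](=[O:4])C1>>Cl[C:3]1=[N:6][O:8][C:1]2(CCC2)[O:4]1`.

Read from the labels, C3 is one of the atoms that gains a bond: C3-O4 forms to the carbonyl oxygen, and O8-C1 forms at the other end of the chain C3, N6, O8, to the carbonyl carbon. O4-C1 drops to a single bond, and C3-N6 is drawn triple on the left and double on the right. The new ring holds five atoms, C3, N6, O8, C1 and O4, and C1 is shared with the four-membered ring of the ketone. The varied group is attached directly to a reacting atom.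

Three questions are open. What does exchanging the methyl group for chlorine do to the barrier? At the transition state, how far has each new bond come in either member? And where does the step end in each case?

For the energies, what follows is electronic energy at ωB97M-V/def2-TZVP on geometries from B3LYP-D3(BJ)/def2-SVP in the gas phase wherever nothing else is named, with each barrier counted from the separated molecules. In the calculation, from the methyl member to the chloro member the barrier in electronic energy above the separated molecules at ωB97M-V/def2-TZVP//B3LYP-D3(BJ)/def2-SVP in the gas phase goes down by 1.6 kcal/mol, from 12.1 kcal/mol to 10.5 kcal/mol.

Attention now turns to the saddle points themselves. For the progress of each bond, by bond order is meant the Wiberg bond order in the IAO basis, at B3LYP-D3(BJ)/def2-SVP. The varied group stands on C3. The bond to ask about next is C3-O4, and then O8-C1. In the optimised structures, at the transition state of the chloro member, C3-O4 and O8-C1 are about equally far along. Turning to the methyl group on C3, O8-C1 and C3-O4 are about equally far along at the transition state of the methyl member. Set side by side, the two members are about the same in the mean share of their change in bond order that the two forming bonds have made, the share of its change in bond order that C3-O4 has made, the share of its change in bond order that O8-C1 has made and the synchronicity, all at the transition state. Along the reaction path, the transition state is early in both members.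

What remains is the end of the step, `ClC1=NOC2(CCC2)O1` for the chloro member and `CC1=NOC2(CCC2)O1` for the methyl member. Between these products and the starting molecules, the reaction energy in electronic energy between the separate, relaxed molecules of the two sides at ωB97M-V/def2-TZVP//B3LYP-D3(BJ)/def2-SVP in the gas phase for the chloro member, -46.7 kcal/mol, is lower than that for the methyl member, -39.4 kcal/mol. For the reader who wishes to see how far the effect hangs on the method, the barrier in electronic energy above the separated molecules at B3LYP-D3(BJ)/def2-SVP in the gas phase for the methyl member, 10.7 kcal/mol, is higher than that for the chloro member, 8.4 kcal/mol.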